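Start with the drawing. The alkene `C/[CH:5]=[CH:3]/CC#N` carries a methyl group on C5 and a cyanomethyl group on C3. In one member it meets the peracid `CC(C)[C:8](=[O:10])[O:9][OH:4]`, with an isopropyl group on C8, and in the other the peracid `O=C(OO)c1ccc(Cl)cc1`, with a 4-chlorophenyl group on that same carbon. The isopropyl case is drawn in full as `C/[CH:5]=[CH:3]/CC#N.CC(C)[C:8](=[O:10])[O:9][OH:4]>>C[C@@H:5]1[C@@H:3](CC#N)[O:4]1.CC(C)[C:8]([OH:10])=[O:9]`. C5-O4, C3-O4 and H4-O10 form, while O4-H4 and O4-O9 break. No bond to C8 forms or breaks as drawn, but C8 is bonded to O9 and O10, and both of those are reacting atoms. The alkene is the same in both members.

The forecaster reasoned that the peracid would act as the electrophile, so that a more electron-poor O4 and a better leaving carboxylate should lower the barrier. The forecaster expected the isopropyl group to push electron density toward the carbonyl and onto the peroxy oxygens. The forecaster judged that the 4-chlorophenyl group would pull density the other way, and mistakenly thought that the ring would spread the negative charge developing on the carboxylate fragment, though that charge is shared by the two oxygens and cannot pass into the ring by conjugation. It expected the 4-chlorophenyl member to have the lower barrier. The forecaster reasoned that the distance between the group and the reacting oxygen would weaken the effect. It guessed a definite size for the gap.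

Unless something else is named, barriers are counted from the separated molecules and given in electronic energy, in the gas phase, at ωB97M-V/def2-TZVP//B3LYP-D3(BJ)/def2-SVP. On the direction, the blind forecast that the 4-chlorophenyl member would have the lower barrier holds: the barrier in electronic energy above the separated molecules at ωB97M-V/def2-TZVP//B3LYP-D3(BJ)/def2-SVP in the gas phase for the isopropyl member, 24.3 kcal/mol, is higher than that for the 4-chlorophenyl member, 22.6 kcal/mol. The blind forecast of 1.7 kcal/mol for the gap by which the 4-chlorophenyl member would lie below the other, both barriers taken in electronic energy above the separated molecules at ωB97M-V/def2-TZVP//B3LYP-D3(BJ)/def2-SVP in the gas phase, came out exactly right, which counts as a hit. Set side by side, the barrier in electronic energy above the separated molecules at ωB97M-V/def2-TZVP//B3LYP-D3(BJ)/def2-SVP in the gas phase of the isopropyl member lies 1.7 kcal/mol above that of the 4-chlorophenyl member.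

Now the transition states. By bond order is meant the Wiberg bond order in the IAO basis, by charge the IAO charge, at B3LYP-D3(BJ)/def2-SVP. The group sits on C8, with O9 and O10 bonded to it. The bonds to look at now are O4-O9 and H4-O10. At the transition state of the isopropyl member, O4-O9 is further along than H4-O10, and at the transition state of the 4-chlorophenyl member, O4-O9 is further along than H4-O10. The hydrogen's position shows in the lengths: O4-H4 at the transition state of the isopropyl member, 1.02 Å, is shorter than H4-O10, 1.57 Å, and O4-H4 at the transition state of the 4-chlorophenyl member, 1.02 Å, is shorter than H4-O10, 1.59 Å. At the transition state of the isopropyl member, O4-H4 is less advanced than O4-O9, and at the transition state of the 4-chlorophenyl member, O4-O9 is further along than O4-H4.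

Then the alkene side, with C3-O4 and C5-O4. C3-O4 at the transition state of the isopropyl member, 2.00 Å, is shorter than C5-O4, 2.12 Å, and C3-O4 at the transition state of the 4-chlorophenyl member, 2.02 Å, is shorter than C5-O4, 2.13 Å. C3-O4 is further along than O4-H4 at the transition state of the isopropyl member, and at the transition state of the 4-chlorophenyl member, O4-H4 is less advanced than C3-O4.

Across the reacting atoms, the two members are about the same in the C5-O4 distance, the C3-O4 distance, the H4-O10 distance, the O4-H4 distance, the O4-O9 distance, the charge on C5, the charge on C3, the charge on O4, the charge on H4, the charge on O9 and the charge on O10, all at the transition state. As for the place along the path, the transition state is early in both members. At the product end of the step, the reaction energy in electronic energy between the separate, relaxed molecules of the two sides at ωB97M-V/def2-TZVP//B3LYP-D3(BJ)/def2-SVP in the gas phase for the isopropyl member, -50.8 kcal/mol, is higher than that for the 4-chlorophenyl member, -52.2 kcal/mol. The geometry step has its own pair of barriers: the barrier in electronic energy above the separated molecules at B3LYP-D3(BJ)/def2-SVP in the gas phase for the 4-chlorophenyl member, 11.5 kcal/mol, and that for the isopropyl member, 12.4 kcal/mol, are about the same.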